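`C/[C:9](=[N:3]\c1ccco1)[O:8][c:7]1ccccc1`

Start with the left side as drawn. C9 carries a methyl group, a double bond to N3 and a single bond to O8. N3 carries a furan ring, attached at the ring carbon next to the ring oxygen. O8 carries a phenyl ring through its carbon C7. The reaction as drawn is `C/[C:9](=[N:3]\c1ccco1)[O:8][c:7]1ccccc1>>C[C:9]([N:3](c1ccco1)[c:7]1ccccc1)=[O:8]`. The step drawn here, read from left to right, is a Chapman rearrangement. The phenyl ring leaves O8 and ends up on N3, while the methyl group and the furan ring stay where they are. C7-N3 forms and C7-O8 breaks. O8-C9 rises to a double bond and C9-N3 drops to a single bond.

The forecaster pictured the lone pair of N3 attacking C7 and O8 leaving as the new carbonyl oxygen. It reasoned that the phenyl ring had no electron-withdrawing group to carry the negative charge at C7. The forecaster argued that the geometry would give poor overlap between that lone pair and the phenyl ring. It thought the furan ring on N3 would bring no strong acceleration. The forecaster expected the product to lie below the reactant. It reasoned that the new carbon-oxygen double bond would be much stronger than the carbon-nitrogen double bond it would replace. It assumed that the aryl-nitrogen bond gained would be comparable in strength to the aryl-oxygen bond lost.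

Now the height of the climb. Unless something else is named, an energy here is an electronic energy at ωB97M-V/def2-TZVP on geometries from B3LYP-D3(BJ)/def2-SVP in the gas phase, and a barrier is counted from the reactant at its lowest located minimum. The calculation finds a barrier of 44.2 kcal/mol in electronic energy above the reactant at its lowest located minimum at ωB97M-V/def2-TZVP//B3LYP-D3(BJ)/def2-SVP in the gas phase. The blind forecast of 38.0 kcal/mol for the barrier in electronic energy above the reactant at its lowest located minimum at ωB97M-V/def2-TZVP//B3LYP-D3(BJ)/def2-SVP in the gas phase lies 6.2 kcal/mol under the calculated value.

That bare figure is the starting point for the other kinds of energy. Next in line comes a barrier of 42.4 kcal/mol in electronic energy with zero-point energy above the reactant at its lowest located minimum at ωB97M-V/def2-TZVP//B3LYP-D3(BJ)/def2-SVP in the gas phase. The enthalpy of activation is the heat that must go in, at constant pressure, to take a mole of reactant up to the saddle point. For that quantity the calculation has a barrier of 42.4 kcal/mol in enthalpy above the reactant at its lowest located minimum at ωB97M-V/def2-TZVP//B3LYP-D3(BJ)/def2-SVP in the gas phase. Moving on to the harmonic treatment, the saddle point stands at a barrier of 42.3 kcal/mol in free energy (harmonic, 1 atm) above the reactant at its lowest located minimum at ωB97M-V/def2-TZVP//B3LYP-D3(BJ)/def2-SVP in the gas phase. The treatment of the low modes comes next, with a barrier of 42.4 kcal/mol in free energy (low modes after Grimme, 1 atm) above the reactant at its lowest located minimum at ωB97M-V/def2-TZVP//B3LYP-D3(BJ)/def2-SVP in the gas phase. The standard state is the remaining choice, and the harmonic route yields a barrier of 42.3 kcal/mol in free energy (harmonic, 1 M) above the reactant at its lowest located minimum at ωB97M-V/def2-TZVP//B3LYP-D3(BJ)/def2-SVP in the gas phase. The low-mode route yields a barrier of 42.4 kcal/mol in free energy (low modes after Grimme, 1 M) above the reactant at its lowest located minimum at ωB97M-V/def2-TZVP//B3LYP-D3(BJ)/def2-SVP in the gas phase.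

Now for where the step leads. The path ends with a reaction energy of -14.1 kcal/mol in electronic energy between the minima at the two ends of the path at B3LYP-D3(BJ)/def2-SVP in the gas phase. Its ends also show a reaction energy of -15.4 kcal/mol in electronic energy between the minima at the two ends of the path at ωB97M-V/def2-TZVP//B3LYP-D3(BJ)/def2-SVP in the gas phase. The two sides have a reaction energy of -15.4 kcal/mol in electronic energy between the separate, relaxed molecules of the two sides at ωB97M-V/def2-TZVP//B3LYP-D3(BJ)/def2-SVP in the gas phase. The blind forecast of -18.0 kcal/mol for the reaction energy in electronic energy between the separate, relaxed molecules of the two sides at ωB97M-V/def2-TZVP//B3LYP-D3(BJ)/def2-SVP in the gas phase lies 2.6 kcal/mol under the calculated value.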